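In the reaction as drawn, `CC(=O)[N-:7][N+:2](C)=[CH2:9].CC(=O)O[CH:4]=[CH2:5]>>CC(=O)O[C@H:4]1[CH2:9][N:2](C)[N:7](C(C)=O)[CH2:5]1`, an acetyl group sits on N7 and a methyl group on N2 of the left-hand molecule, and an acetoxy group sits on C4 of the alkene. The step drawn here, read from left to right, is a 1,3-dipolar cycloaddition of an azomethine imine to an alkene. The azomethine imine is an open chain of three reacting atoms, C9, N2 and N7. N7 bears the formal negative charge and N2 the formal positive charge, and a double bond joins N2 to C9, a methylene end. The alkene is vinyl acetate: its double bond joins C4, which carries one hydrogen and the oxygen of the acetoxy group, to C5, a second methylene end. C9-C4 forms between the methylene end of the azomethine imine and the acetoxy-bearing carbon, and N7-C5 forms between the anionic nitrogen and the methylene end of the alkene. C9-N2 drops to a single bond, and C4-C5 drops to a single bond. The product is a neutral five-membered ring of C4, C9, N2, N7 and C5, and C4 is a stereocentre in it. The barriers told here are electronic energies, all at B3LYP-D3(BJ)/def2-SVP; a solvent model enters by single points alone, on the geometries optimised in the gas phase; barriers are heights above the separated molecules. This step's barrier is 6.1 kcal/mol in the gas phase and 8.0 kcal/mol in a conductor-like polarizable continuum model of acetonitrile, and the shift is +1.9 kcal/mol. Across the 221 steps counted in this class, the median of the shifts is +3.0 kcal/mol, and +1.4 kcal/mol to +5.1 kcal/mol is the span of eight in ten; this step, itself counted, lies within that span. With a further step of the class in view, add 3.0 kcal/mol to the value in the gas phase, and the result estimates that step's barrier in the conductor-like model of acetonitrile; the margin on that is 2.1 kcal/mol (so far does the span reach from its median); the margin speaks of the shift alone and leaves open whether the continuum model is right; at 2.1 kcal/mol the margin is over half of the median's 3.0 kcal/mol: the rule says which way the barrier shifts rather than how far. Worked through for this step, 6.1 kcal/mol plus 3.0 kcal/mol equals 9.1 kcal/mol; the calculation in the conductor-like model of acetonitrile gives 8.0 kcal/mol, so that 1.1 kcal/mol lies between the two, inside the margin; with nothing added the gap would be 1.9 kcal/mol.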